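One group differs, and I begin there. The nitrogen partner is `CNC` in the methyl member and `CNN` in the amino member. The acid `C=C(C)C(=O)O` is the other partner in both. I write the reaction out for the methyl member: `C=[C:7](C)[C:2](=O)O.C[NH:8]C>>C[N:8](C)[C:2](=O)O.C=[CH:7]C`. I read the bonds off that line. N8-C2 forms and H8-C7 forms. N8-H8 breaks and C2-C7 breaks. H8 moves from N8 to C7, and the carboxyl group moves from C7 to N8. The reacting atoms form a ring of four atoms at the transition state. The varied group sits on N8 itself, an atom that gains one bond and loses another.

That placement gives me my questions. What does this one swap do to the barrier? What does it do at the transition state, bond by bond? What happens on N8 itself? Where does the step end?

I need a convention for the energies: energies are given in electronic energy at ωB97M-V/def2-TZVP//B3LYP-D3(BJ)/def2-SVP in the gas phase, unless something else is named, and a barrier is counted from the complex of the two partners. I take the barrier now. From the methyl member to the amino member the barrier in electronic energy above the complex of the two partners at ωB97M-V/def2-TZVP//B3LYP-D3(BJ)/def2-SVP in the gas phase goes up by 5.0 kcal/mol, from 71.6 kcal/mol to 76.6 kcal/mol.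

On to the transition states. For these, by bond order is meant the Wiberg bond order in the IAO basis, by charge the IAO charge, at B3LYP-D3(BJ)/def2-SVP. I start with N8-C2, the new bond on the atom that carries the group. I compare it with H8-C7 and N8-H8 in the methyl member. N8-C2 is further along than H8-C7 at the transition state of the methyl member, and N8-C2 is further along than N8-H8 at the transition state of the methyl member. What about the bond that C2 gives up? N8-C2 and C2-C7 are about equally far along at the transition state of the methyl member. I ask the same of N8-C2 in the amino member. At the transition state of the amino member, N8-C2 is further along than H8-C7, and N8-C2 is further along than N8-H8 at the transition state of the amino member.

Then C2-C7, which I set against H8-C7, the bond that receives the hydrogen. At the transition state of the methyl member, C2-C7 is further along than H8-C7. I put the same question to the amino member. At the transition state of the amino member, H8-C7 is less advanced than C2-C7.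

Where on the path does each saddle point sit? The transition state is central in both members. What about the overall progress, the other reacting atoms and the evenness of the bond changes? The two members are about the same in the mean share of their change in bond order that the four forming and breaking bonds have made, the charge on H8, the charge on C2, the charge on C7 and the synchronicity, all at the transition state.

That leaves N8, the atom with the varied group. What charge does it carry? The charge on N8 at the transition state of the methyl member, -0.18 e, is more negative than that at the transition state of the amino member, -0.09 e.

Now the end of the step. The reaction energy in electronic energy between the minima at the two ends of the path at ωB97M-V/def2-TZVP//B3LYP-D3(BJ)/def2-SVP in the gas phase for the amino member, -2.2 kcal/mol, is higher than that for the methyl member, -8.8 kcal/mol.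

I take one more look at the two barriers. The methyl member has a barrier of 68.5 kcal/mol in electronic energy above the complex of the two partners at B3LYP-D3(BJ)/def2-SVP in the gas phase for the methyl member. The amino member has a barrier of 74.9 kcal/mol in electronic energy above the complex of the two partners at B3LYP-D3(BJ)/def2-SVP in the gas phase for the amino member.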